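Notes to self on the closure `C/[CH:7]=[C:8](O)/[C:4](C)=[N:1]/N>>C[CH:7]1[N:1](N)[C:4](C)=[C:8]1O`. What the forecaster could see: the two drawn structures, the list of bonds that change, and the method to be used. What it could not see: any energy, any length, any bond order from the calculation.

Reading the drawing myself. The open reactant `C/[CH:7]=[C:8](O)/[C:4](C)=[N:1]/N` has a chain of four reacting atoms, C7, C8, C4, N1. C7 carries a methyl group and a hydrogen, C8 carries the hydroxyl group, C4 carries a methyl group, and N1 carries the amino group. In the product `C[C:4]1=[C:8](O)[CH:7](C)[N:1]1N` the two chain ends are joined, so a four-membered ring stands there. C7-N1 forms. C8-C7 drops to a single bond, C8-C4 rises to a double bond, and C4-N1 drops to a single bond. Nothing breaks.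

Now the forecast, in short. The forecaster reasoned that this is a four-electron ring closure of a conjugated chain whose termini rotate toward each other. It reasoned that the price should be the lost conjugation, the twisting of the ends and the angle cost of a small ring with a double bond inside. The forecaster thought the all-carbon counterpart has a very high barrier, and it expected the same pattern here. It expected the amino group on nitrogen to make that end more willing to pyramidalise, which should take something off the barrier. The forecaster assumed the methyl groups would be passive otherwise. For the new bond, the forecaster argued that the small ring should press the ends close before the electrons have finished rearranging. For the position of the saddle point, the forecaster reasoned that the product should lie above the reactant, so the transition state was expected to be late.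

On to the calculation, geometry first. The reacting atoms form a ring of four atoms at the saddle point, and the optimised structure has C7-N1 measuring 2.00 Å at the transition state. On this distance: the forecast of 2.05 Å for C7-N1 was 0.05 Å too long, which counts as a hit. For reference, the finished ring has C7-N1 measuring 1.50 Å at the product end of the path.

Next question: how far along are the bonds? A convention before the numbers: the bond orders are of Wiberg's kind, in the IAO basis and the charges are IAO charges, at B3LYP-D3(BJ)/def2-SVP. The new bond shows a C7-N1 bond order of 0.57 at the transition state. Around the rest of the ring I note a C8-C7 bond order of 1.20, a C8-C4 bond order of 1.51 and a C4-N1 bond order of 1.23. In terms of progress, C7-N1 stands at 57% of its change in bond order. Also worth writing down: the path runs in one stage. The blind forecast that the transition state would be late does not hold: the transition state is central.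

Finally the energies, and for these the level is ωB97M-V/def2-TZVP//B3LYP-D3(BJ)/def2-SVP in the gas phase and the energies are given in electronic energy, unless something else is named; a barrier is counted from the minimum at the reactant end of the path. From reactant to product the calculation gives a 20.6 kcal/mol reaction energy in electronic energy between the minima at the two ends of the path at ωB97M-V/def2-TZVP//B3LYP-D3(BJ)/def2-SVP in the gas phase. The climb to the saddle point comes out as a 44.9 kcal/mol barrier in electronic energy above the minimum at the reactant end of the path at ωB97M-V/def2-TZVP//B3LYP-D3(BJ)/def2-SVP in the gas phase. As for that height, the blind forecast of 44.0 kcal/mol for the barrier in electronic energy above the minimum at the reactant end of the path at ωB97M-V/def2-TZVP//B3LYP-D3(BJ)/def2-SVP in the gas phase was 0.9 kcal/mol too low, which counts as a hit.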